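`CS[C:4]1=[CH:5][C@H:1]2[CH:8]=[CH:10][C@:3]1(C)[C:11](=O)[O:6]2`

A methyl group sits on C3, a methylthio group on its neighbour C4, and C1 carries a single hydrogen, as drawn in `CS[C:4]1=[CH:5][C@H:1]2[CH:8]=[CH:10][C@:3]1(C)[C:11](=O)[O:6]2>>CS[c:4]1[c:3](C)[cH:10][cH:8][cH:1][cH:5]1.O=[C:11]=[O:6]`. The step drawn here, read from left to right, is a retro-Diels-Alder loss of carbon dioxide from the bicyclic adduct of a 2-pyrone and an alkyne. The reactant `CS[C:4]1=[CH:5][C@H:1]2[CH:8]=[CH:10][C@:3]1(C)[C:11](=O)[O:6]2` is a bicyclic lactone with two bridgehead carbons, C1 and C3, joined by three bridges of two atoms each. One bridge is the double bond between C4 and C5, with the methylthio group on C4 and a hydrogen on C5. The second is the double bond between C8 and C10, each of these carbons with one hydrogen. The third is the lactone link: the carbonyl carbon C11 is bonded to C3, and the ring oxygen O6 is bonded to C1. Two bonds break, C3-C11 and C1-O6. C11 and O6 leave as carbon dioxide, `O=[C:11]=[O:6]`, and O6-C11 rises to a double bond. The other product is `CS[c:4]1[cH:5][cH:1][cH:8][cH:10][c:3]1C`, with a new benzene ring of C1, C5, C4, C3, C10 and C8. In that ring the single bonds C3-C10, C3-C4, C8-C1 and C1-C5 gain double-bond character, C3 bears the methyl group, and C1 bears a hydrogen. One level throughout, B3LYP-D3(BJ)/def2-SVP, gas phase, geometries and harmonic frequencies included; in this class one molecule passes through the saddle point; each barrier is taken from the reactant at its lowest located minimum. At absolute zero the vibrations still hold energy, the zero-point energy; its change up to the saddle point corrects the electronic barrier. A correction of -1.6 kcal/mol leads from this step's barrier of 13.1 kcal/mol in electronic energy to 11.5 kcal/mol with zero-point energy. 356 steps counted for the class: a median correction of -1.7 kcal/mol, four in five between -1.9 kcal/mol and -1.5 kcal/mol; this step's correction lies inside that range. With 1.7 kcal/mol taken off, the electronic barrier met the barrier with zero-point energy within 0.2 kcal/mol in at least four of five counted steps; the same serves for a further step of the class. Checked on this step itself: 11.4 kcal/mol from the rule, 11.5 kcal/mol from the calculation, a distance of 0.1 kcal/mol, inside the margin.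

How often such an estimate holds was counted on some computed cases of the class; for further cases it may hold less often.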